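`OC[C:9]([S:4][CH2:3][CH:1]=[CH2:2])=[CH2:5]`

A: The ring in which the bonds change has six reacting atoms at the transition state, S4, C3, C1, C2, C5 and C9, and it is a boat; the step as drawn is `OC[C:9]([S:4][CH2:3][CH:1]=[CH2:2])=[CH2:5]>>OC[C:9](=[S:4])[CH2:5][CH2:2][CH:1]=[CH2:3]`.

B: Take the reactant apart for me. What hangs on the sulfur?

A: S4 carries two carbons. C9 bears the hydroxymethyl group and a double bond to the methylene end C5. C3 is a methylene joined to C1, and C1 holds a double bond to the methylene end C2.

B: So a carbon-carbon double bond stands on each side of the sulfur. Which atoms meet?

A: The arm through C9 ends at C5, and the arm through C3 and C1 ends at C2. C5-C2 forms, and S4-C3 breaks in the same step.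

B: One bond forms and one breaks. What happens to the four other bonds of the ring?

A: C9-S4 rises to a double bond. C3-C1 rises to a double bond. C5-C9 drops to a single bond. C1-C2 drops to a single bond.

B: Then what comes out?

A: The product is `[CH2:3]=[CH:1][CH2:2][CH2:5][C:9](=[S:4])CO`, an open-chain thioketone. From C9 the chain runs through C5, C2 and C1, and C3 is its terminal methylene, double-bonded to C1.

B: Does the hydroxymethyl group take part?

A: It stands on C9 in both structures, and none of its bonds is among those that change.

B: And the sulfur?

A: S4 has lost C3 and keeps C9 as its one neighbour.

B: How high is the barrier of this step?

A: Each number in a solvent rests on single points at the gas-phase geometries, in electronic energy at B3LYP-D3(BJ)/def2-SVP, and is set against the gas phase; the barrier is counted from the minimum at the reactant end of the path; up to 0.5 kcal/mol counts as about the same. For the boat saddle point the calculation finds a barrier of 21.3 kcal/mol in the gas phase.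

B: For acetonitrile, the conductor-like model lowers the barrier by 0.9 kcal/mol; SMD lowers it by 1.2 kcal/mol.

A: For toluene, the conductor-like model lowers the barrier by 0.5 kcal/mol; SMD lowers it by 0.9 kcal/mol: the first counts as about the same as in the gas phase.

B: In the conductor-like model the barrier comes out about the same in acetonitrile and in toluene: 0.4 kcal/mol apart.

A: By charge is meant the IAO charge. The labelled atoms are S4, C3, C1, C2, C5 and C9 as drawn; at them C5-C2 forms, S4-C3 breaks, C9-S4 and C3-C1 rise to double bonds, and C5-C9 and C1-C2 drop to single bonds.

B: The labelled atoms bear 0.11 e less charge, whatever its sign, at the transition state than at the reactant end of the path.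

A: In every 100 steps computed alike whose labelled atoms bear over 0.10 e less charge, signs aside, at the transition state, acetonitrile in the conductor-like model lowers the barrier in 31, raises it in 31 and leaves it about the same in 38: this step belongs to the 31 with the lower barrier; in SMD acetonitrile lowers this step's barrier. This step's gas-phase barrier is better taken from ωB97M-V/def2-TZVP, which on the same geometries gives 29.3 kcal/mol.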